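`C/[N+:3]([O-:1])=[CH:2]/c1ccc(F)cc1.C/[CH:9]=[CH:8]/[N+](=O)[O-]`

Two bonds have to be made. C2-C9 forms between the carbon of `C/[N+:3]([O-:1])=[CH:2]/c1ccc(F)cc1` that bears the fluorophenyl ring and the methyl-bearing carbon of `C/[CH:9]=[CH:8]/[N+](=O)[O-]`. O1-C8 forms between the negatively charged oxygen and the carbon that carries the nitro group. No bond breaks as drawn. C2-N3 drops to a single bond, and C9-C8 drops to a single bond as well. The product is `C[C@H:9]1[C@@H:2](c2ccc(F)cc2)[N:3](C)[O:1][C@@H:8]1[N+](=O)[O-]`, a ring made of O1, C8, C9, C2 and N3. At the saddle point the reacting atoms form a ring of five atoms, and its shape is endo.

What has to be fixed before a barrier means anything? The convention comes before any energy: what follows is electronic energy at B3LYP-D3(BJ)/def2-SVP in the gas phase wherever nothing else is named, with each barrier counted from the separated molecules. The saddle point and the minima on both sides were optimised there, and every other level is a single point on those geometries.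

How high is the climb at the geometry's own level? The calculation gives a barrier of 8.9 kcal/mol in electronic energy above the separated molecules at B3LYP-D3(BJ)/def2-SVP in the gas phase. And where does the step end? It ends with a reaction energy in electronic energy between the separate, relaxed molecules of the two sides at B3LYP-D3(BJ)/def2-SVP in the gas phase that comes to -27.2 kcal/mol.

What remains of this barrier once the dispersion term is taken away? The calculation then gives a barrier of 20.1 kcal/mol in electronic energy above the separated molecules at B3LYP/def2-SVP//B3LYP-D3(BJ)/def2-SVP in the gas phase. Stated as a difference, at B3LYP-D3(BJ)/def2-SVP, in electronic energy, the D3(BJ) dispersion term lowers the barrier, counted from the separated molecules, by 11.2 kcal/mol.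

What does another hybrid with the same correction and basis set say? Here going from B3LYP-D3(BJ)/def2-SVP to PBE0-D3(BJ)/def2-SVP//B3LYP-D3(BJ)/def2-SVP, in electronic energy in the gas phase, lowers the barrier, counted from the separated molecules, by 1.8 kcal/mol.

What of the range-separated level? The calculation finds that going from B3LYP-D3(BJ)/def2-SVP to ωB97X-D/def2-SVP//B3LYP-D3(BJ)/def2-SVP, in electronic energy in the gas phase, raises the barrier, counted from the separated molecules, by 1.1 kcal/mol.

Next in line is the Minnesota level, still with the same basis set, which yields a barrier of 9.7 kcal/mol in electronic energy above the separated molecules at M06-2X/def2-SVP//B3LYP-D3(BJ)/def2-SVP in the gas phase. Against the geometry's own level, going from B3LYP-D3(BJ)/def2-SVP to M06-2X/def2-SVP//B3LYP-D3(BJ)/def2-SVP, in electronic energy in the gas phase, moves the barrier, counted from the separated molecules, by 0.8 kcal/mol, which counts as about the same.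

One question is still open: what does this same method give with its second basis set? The calculation gives a barrier of 16.0 kcal/mol in electronic energy above the separated molecules at M06-2X/def2-TZVP//B3LYP-D3(BJ)/def2-SVP in the gas phase. The end of the step is then a reaction energy in electronic energy between the separate, relaxed molecules of the two sides at M06-2X/def2-TZVP//B3LYP-D3(BJ)/def2-SVP in the gas phase that comes to -30.7 kcal/mol. Set beside the starting value, going from B3LYP-D3(BJ)/def2-SVP to M06-2X/def2-TZVP//B3LYP-D3(BJ)/def2-SVP, in electronic energy in the gas phase, raises the barrier, counted from the separated molecules, by 7.1 kcal/mol.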